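The bonds to be made and broken stand in `c1cc([C@H:6]2[CH:2]=[CH:7][CH2:4][CH:10]=[CH:8]2)co1>>c1cc(-[c:6]2[cH:2][cH:7][cH:4][cH:10][cH:8]2)co1.[H][H]`: H6-H4 forms, while H6-C6 and C4-H4 break. The step drawn here, read from left to right, is a loss of dihydrogen from a cyclohexa-1,4-diene to an arene.

What is the reactant? It is `[CH:7]1=[CH:2][CH:6](c2ccoc2)[CH:8]=[CH:10][CH2:4]1`, a six-membered carbon ring with double bonds at C2-C7 and C10-C8. C6 and C4 are the two ring atoms that carry no double bond.

What sits at these two reacting carbons? C6 bears H6 and a furan ring, joined through a furan carbon with no bond to the oxygen. C4 is a methylene carbon, with H4 and a second hydrogen.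

What are the products? One is dihydrogen, `[H][H]`, made of H6 and H4. The other is `[cH:4]1[cH:7][cH:2][c:6](-c2ccoc2)[cH:8][cH:10]1`, a benzene ring that bears the furan ring at C6.

How do the six-membered ring's bonds differ as drawn? C6-C2, C6-C8, C7-C4 and C4-C10, single in the reactant, gain double-bond character. C2-C7 and C10-C8, double in the reactant, become bonds of the benzene ring.

Every structure stays as optimised in the gas phase; a solvent model changes the energy alone; the level is B3LYP-D3(BJ)/def2-SVP throughout, and the kind of energy is electronic; barriers are heights above the reactant at its lowest located minimum. This step's barrier stands at 44.2 kcal/mol in the gas phase and at 43.7 kcal/mol in a conductor-like polarizable continuum model of acetonitrile: a change of -0.5 kcal/mol. In the class as counted, 117 steps, the median shift of the barrier is -0.3 kcal/mol; eight of ten lie between -0.5 kcal/mol and -0.1 kcal/mol; this step, itself counted, lies at the lower edge of that span. Where a further step of this class comes in, the estimate of the barrier in the conductor-like model of acetonitrile is the value in the gas phase less 0.3 kcal/mol; that estimate has a margin of 0.2 kcal/mol, the farthest that the span runs from its median; the margin tells how well the one medium's barrier can stand in for the other's, nothing on the continuum model's accuracy; more than half of the median shift is margin here (0.2 kcal/mol of 0.3 kcal/mol): the direction carries to a further step, the size much less so. On the present step 44.2 kcal/mol less 0.3 kcal/mol comes out at 43.9 kcal/mol; in the conductor-like model of acetonitrile the calculation finds 43.7 kcal/mol, a distance of 0.2 kcal/mol, inside the margin; with nothing taken off the gap would be 0.5 kcal/mol.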